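`C[Si](C)(C)[N:1]=[N+:3]=[N-:6].COC[CH:4]=[CH2:8]>>COC[C@H:4]1[N:6]=[N:3][N:1]([Si](C)(C)C)[CH2:8]1`

`C[Si](C)(C)[N:1]=[N+:3]=[N-:6].C1CC1[CH:4]=[CH2:8]>>C[Si](C)(C)[N:1]1[N:3]=[N:6][C@H:4](C2CC2)[CH2:8]1`

Each of the two reactions drawn here, read from left to right, is a 1,3-dipolar cycloaddition of an azide to an alkene.

Both reactions share the same azide, trimethylsilyl azide, in which N1 carries the silicon, N3 is the central nitrogen and N6 the terminal one. Each alkene has a single substituent: C8 is its unsubstituted methylene end and C4 is the carbon that bears the group. In both reactions the azide adds across the double bond between C4 and C8: N1-C8 forms, N6-C4 forms, and the two new bonds close a ring of five atoms, N1, N3, N6, C4 and C8. The drawing shows no bond that breaks. C4-C8 drops to a single bond and N1-N3 drops to a single bond, and the one double bond drawn in the ring joins N3 to N6. The one change between the reactions lies in the alkene. In the methoxymethyl member the alkene is allyl methyl ether, and C4 bears a methylene linked through oxygen to a methyl. In the cyclopropyl member the alkene is vinylcyclopropane, and C4 bears a three-membered carbon ring joined through one of its carbons. Either group sits directly on an atom that gains a bond. The products are two triazolines, each with the trimethylsilyl group on N1 and a ring methylene at C8.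

Gaps of 1.0 kcal/mol or less are left uncalled; every barrier below is an electronic energy at B3LYP-D3(BJ)/def2-SVP; either member's barrier starts from the separated molecules; each structure is the one optimised in the gas phase, with the solvent model added by a single-point calculation. The barriers in the gas phase are 16.6 kcal/mol for the methoxymethyl member and 18.6 kcal/mol for the cyclopropyl member; between the two lies a gap of 2.0 kcal/mol, the methoxymethyl member being the lower. For the methoxymethyl member the barrier in a conductor-like polarizable continuum model of acetonitrile is 17.8 kcal/mol, for the cyclopropyl member it is 19.9 kcal/mol; the methoxymethyl member's is the lower by 2.1 kcal/mol. From the gas phase to the conductor-like model of acetonitrile the methoxymethyl member's barrier moves by +1.2 kcal/mol and the cyclopropyl member's by +1.3 kcal/mol; the gap between the two, counted as the cyclopropyl member's barrier less the methoxymethyl member's, changes from +2.0 kcal/mol to +2.1 kcal/mol, by 0.1 kcal/mol. Across 490 counted pairs of 505 reactions in this class, a barrier's move has a median size of 1.4 kcal/mol, a gap's move one of 0.5 kcal/mol, and eight of ten gaps move by no more than 1.1 kcal/mol; the order that is called in the gas phase, in 278 pairs, stands in the conductor-like model of acetonitrile in 228, is turned round in none and is too close to call in 50; this pair is one of those counted. Turning to a further pair of the class, the estimate of the gap in the conductor-like model of acetonitrile is the gap in the gas phase, to within 1.1 kcal/mol in eight cases of ten; against a gap's 0.5 kcal/mol, a barrier's own median move is 1.4 kcal/mol: twice as much or more; how true the continuum model is lies outside these numbers. Worked on this pair: a move of 0.1 kcal/mol, within the allowance of 1.1 kcal/mol; the pair's order holds: the methoxymethyl member has the lower barrier in the gas phase and in the conductor-like model of acetonitrile.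

How often such an estimate holds was counted on some computed cases of the class; for further cases it may hold less often.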